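`CC[C@@:5]1(c2ccncc2)[CH2:9][C:8](=O)[O:1]1>>CC[C:5](c1ccncc1)=[CH2:9].O=[C:8]=[O:1]`

`CC[C@@:5]1(C2CCCC2)[CH2:9][C:8](=O)[O:1]1>>CC[C:5](C1CCCC1)=[CH2:9].O=[C:8]=[O:1]`

The two reactions drawn here belong to one class: read from left to right, each is a loss of carbon dioxide from a beta-lactone ([2+2] cycloreversion to an alkene).

The single change between the two structures is the group on C5, which is 4-pyridyl in the 4-pyridyl member and cyclopentyl in the cyclopentyl member. The pyridyl group is a six-membered ring holding one nitrogen atom, attached through the carbon opposite that nitrogen; the cyclopentyl group is a saturated five-membered ring of carbon atoms. Each reactant is a beta-lactone, a four-membered ring of three carbon atoms and one oxygen atom. Around that ring, O1 is bonded to the carbonyl carbon C8, C8 to the methylene carbon C9, C9 to C5, and C5 back to O1. In both members, C5 is a stereocentre that also bears an ethyl group. In both reactions two bonds break, C9-C8 and C5-O1, and C9-C5 rises to a double bond. The varied group therefore stands directly on a reacting atom, C5. O1-C8 also rises to a double bond, and the carbonyl oxygen stays on C8. The products are carbon dioxide, built from C8 and its two oxygen atoms, and an alkene whose C5 end carries the ethyl group and the varied group and whose C9 end is a methylene group.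

The numbers compared are electronic energies in the gas phase; the zero of both barriers is the reactant at its lowest located minimum; each structure is the one optimised at B3LYP-D3(BJ)/def2-SVP, whatever the level of its energy; which barrier is the lower is said only for gaps over 1.0 kcal/mol. For the 4-pyridyl member the barrier at M06-2X/def2-TZVP is 40.6 kcal/mol, for the cyclopentyl member it is 36.9 kcal/mol; the cyclopentyl member's is the lower by 3.7 kcal/mol. At ωB97M-V/def2-TZVP the calculation gives 40.1 kcal/mol for the 4-pyridyl member and 36.6 kcal/mol for the cyclopentyl member; the cyclopentyl member's is the lower by 3.5 kcal/mol. The 4-pyridyl member's barrier moves by -0.5 kcal/mol from M06-2X/def2-TZVP to ωB97M-V/def2-TZVP, the cyclopentyl member's by -0.3 kcal/mol; the cyclopentyl member's barrier less the 4-pyridyl member's makes a gap of -3.7 kcal/mol before the change and of -3.5 kcal/mol after, a move of 0.2 kcal/mol. Across 196 counted pairs of 106 reactions in this class, a single barrier moves by a median of 0.6 kcal/mol, the gap of a pair by a median of 0.3 kcal/mol, signs left aside; eight of ten gaps keep within 0.5 kcal/mol; 145 of the pairs have a gap that is called at M06-2X/def2-TZVP: at ωB97M-V/def2-TZVP the order is kept in 139 of these, turned round in none and too close to call in 6; this pair is among those counted. For a further pair of this class, the estimate of the gap at ωB97M-V/def2-TZVP is the gap at M06-2X/def2-TZVP, to within 0.5 kcal/mol in eight cases of ten; a single barrier is another matter: its median move, 0.6 kcal/mol, is at least twice the gap's, 0.3 kcal/mol; the 0.5 kcal/mol comes from the spread of the gaps' moves and holds nothing of the error of either level. This pair's gap moves by 0.2 kcal/mol, within the 0.5 kcal/mol that eight of ten keep; the pair's order holds: the cyclopentyl member has the lower barrier at M06-2X/def2-TZVP and at ωB97M-V/def2-TZVP.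

How often such an estimate holds was counted on some computed cases of the class; for further cases it may hold less often.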